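Look first at which groups sit on or next to the reacting atoms in `C[C:4]1=[CH:3]C[CH:7]=[CH:6]1.COC(=O)C[CH:5]=[O:1]>>COC(=O)C[C@H:5]1[C@H:7]2C[C@H:3]([C:4](C)=[CH:6]2)[O:1]1`. C4 carries a methyl group and is bonded to C3, while C3 and C7 are joined to the same ring methylene. C5 is the aldehyde carbon, O1 is its oxygen, and C5 carries a methylene that leads to the ester group.

What must change? Two bonds form, C7-C5 and C3-O1. C5-O1 drops to a single bond, C6-C4 rises to a double bond, and C7-C6 and C4-C3 drop to single bonds. The step drawn here, read from left to right, is a hetero-Diels-Alder reaction of a diene with a heterodienophile.

How high should the barrier be? The forecaster reasoned that the ester group would act on the carbonyl only through induction. It expected the methyl group to help only modestly. The forecaster argued that the carbon-oxygen pi bond is strong, so a carbonyl should add over a higher barrier than an alkene would. And the energy released? The forecaster expected less of it than from an all-carbon cycloaddition, and it thought the bicyclic product would give some of that back in its ring.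

Now we need a convention: unless something else is named, barriers are counted from the separated molecules and given in electronic energy, in the gas phase, at ωB97M-V/def2-TZVP//B3LYP-D3(BJ)/def2-SVP. This step's numbers are for its exo transition state. The calculation arrives at a barrier of 20.0 kcal/mol above the separated molecules, in electronic energy at ωB97M-V/def2-TZVP//B3LYP-D3(BJ)/def2-SVP in the gas phase. The blind forecast of 24.0 kcal/mol for the barrier in electronic energy above the separated molecules at ωB97M-V/def2-TZVP//B3LYP-D3(BJ)/def2-SVP in the gas phase turned out 4.0 kcal/mol too high.

Is that the only number for this saddle point? Next on the ladder comes a barrier of 22.4 kcal/mol above the separated molecules, in electronic energy with zero-point energy at ωB97M-V/def2-TZVP//B3LYP-D3(BJ)/def2-SVP in the gas phase. Then you meet a barrier of 21.6 kcal/mol above the separated molecules, in enthalpy at ωB97M-V/def2-TZVP//B3LYP-D3(BJ)/def2-SVP in the gas phase. The step to free energy brings a barrier of 35.8 kcal/mol above the separated molecules, in free energy (harmonic, 1 atm) at ωB97M-V/def2-TZVP//B3LYP-D3(BJ)/def2-SVP in the gas phase. Treat the low modes differently and you have a barrier of 36.4 kcal/mol above the separated molecules, in free energy (low modes after Grimme, 1 atm) at ωB97M-V/def2-TZVP//B3LYP-D3(BJ)/def2-SVP in the gas phase.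

What is a standard state? For dissolved molecules, it is the fixed concentration at which each molecule's free energy is counted. On that footing you find a barrier of 33.9 kcal/mol above the separated molecules, in free energy (harmonic, 1 M) at ωB97M-V/def2-TZVP//B3LYP-D3(BJ)/def2-SVP in the gas phase. The low-mode treatment then gives a barrier of 34.5 kcal/mol above the separated molecules, in free energy (low modes after Grimme, 1 M) at ωB97M-V/def2-TZVP//B3LYP-D3(BJ)/def2-SVP in the gas phase.

Now keep the geometries and change the method: one set of structures, the saddle point and the minima on both sides as optimised at B3LYP-D3(BJ)/def2-SVP, gives a barrier in electronic energy above the separated molecules in the gas phase of 16.1 kcal/mol at B3LYP-D3(BJ)/def2-SVP, 17.4 kcal/mol at M06-2X/6-31G(d), 13.5 kcal/mol at PBE0-D3(BJ)/def2-SVP, 20.7 kcal/mol at ωB97X-D/6-311+G(d,p) and 20.0 kcal/mol at ωB97M-V/def2-TZVP. What does each method do against the geometry's own? Set against B3LYP-D3(BJ)/def2-SVP, M06-2X/6-31G(d)//B3LYP-D3(BJ)/def2-SVP raises the barrier, counted from the separated molecules, by 1.3 kcal/mol; both barriers are in electronic energy in the gas phase. Next, set against B3LYP-D3(BJ)/def2-SVP, PBE0-D3(BJ)/def2-SVP//B3LYP-D3(BJ)/def2-SVP lowers the barrier, counted from the separated molecules, by 2.6 kcal/mol; both barriers are in electronic energy in the gas phase. And set against B3LYP-D3(BJ)/def2-SVP, ωB97X-D/6-311+G(d,p)//B3LYP-D3(BJ)/def2-SVP raises the barrier, counted from the separated molecules, by 4.6 kcal/mol; both barriers are in electronic energy in the gas phase.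

Last, what does a continuum do to the climb? The barrier, counted from the separated molecules, moves by 0.3 kcal/mol on the way from the gas phase into a conductor-like polarizable continuum model of acetonitrile, at B3LYP-D3(BJ)/def2-SVP, in electronic energy: the two values count as about the same. With the second model, the barrier, counted from the separated molecules, rises by 1.3 kcal/mol on the way from the gas phase into the SMD (solvation model based on density) continuum model of acetonitrile, at B3LYP-D3(BJ)/def2-SVP, in electronic energy. For the other solvent, the barrier, counted from the separated molecules, moves by 0.2 kcal/mol on the way from the gas phase into a conductor-like polarizable continuum model of toluene, at B3LYP-D3(BJ)/def2-SVP, in electronic energy: the two values count as about the same. And again with the second model, the barrier, counted from the separated molecules, rises by 1.2 kcal/mol on the way from the gas phase into the SMD (solvation model based on density) continuum model of toluene, at B3LYP-D3(BJ)/def2-SVP, in electronic energy.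

Where does the step lead? The path shows a reaction energy that comes to -3.1 kcal/mol between the minima at the two ends of the path, in electronic energy at B3LYP-D3(BJ)/def2-SVP in the gas phase. Its minima give a reaction energy that comes to -7.4 kcal/mol between the minima at the two ends of the path, in electronic energy at ωB97M-V/def2-TZVP//B3LYP-D3(BJ)/def2-SVP in the gas phase. The two sides show a reaction energy that comes to -14.4 kcal/mol between the separate, relaxed molecules of the two sides, in electronic energy at ωB97M-V/def2-TZVP//B3LYP-D3(BJ)/def2-SVP in the gas phase. The blind forecast of -16.0 kcal/mol for the reaction energy in electronic energy between the separate, relaxed molecules of the two sides at ωB97M-V/def2-TZVP//B3LYP-D3(BJ)/def2-SVP in the gas phase turned out 1.6 kcal/mol too low, which counts as a hit.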